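Amino groups sit on three of the four reacting atoms in `N[C:4](N)=[N:8]/[C:9](N)=[CH:7]/N>>N[C:4]1(N)[N:8]=[C:9](N)[CH:7]1N`: two on C4, one on C9 and one on C7, with a hydrogen on C7 as well, while N8 links C4 to C9. The steps classed with this one are steps that start from one molecule, taken from a public data set and computed anew; they share one pattern of bonds with it: a carbon-carbon bond forms, a carbon-nitrogen single bond becomes a double bond, a carbon-carbon double bond becomes a single bond and a carbon-nitrogen double bond becomes a single bond. For the class it counts which bonds change and which of them share an atom, nothing else in the molecule; no member has more than 10 non-hydrogen atoms. The reactant is an open chain in the order C4, N8, C9, C7, with a double bond at each end and a single bond in the middle. C4, its two amino groups and N8 make up a guanidine unit; C9 and C7 form a carbon-carbon double bond with an amino group on each carbon. In the step the two chain ends join: C4-C7 forms, a new carbon-carbon bond. C9-C7 drops to a single bond, C4-N8 drops to a single bond, and C9-N8 rises to a double bond. The product is a ring of four atoms: C4 now bears two amino groups and two ring neighbours, C7 bears an amino group, a hydrogen and two ring neighbours, and C9 carries its amino group beside the new double bond to N8. The two barriers are taken from the minimum at the reactant end of the path; one level serves throughout, B3LYP-D3(BJ)/def2-SVP in the gas phase, for geometries and harmonic frequencies too; in this class one molecule passes through the saddle point. Vibrations keep half a quantum each even at absolute zero: the zero-point energy; its change on the way to the saddle point goes into the barrier. This step has an electronic barrier of 37.9 kcal/mol; with zero-point energy it stands at 36.7 kcal/mol: a correction of -1.2 kcal/mol. Over 190 counted steps of the class: a median correction of -0.9 kcal/mol, -1.7 kcal/mol to -0.4 kcal/mol for four in five; this step's correction lies inside that range. With 0.9 kcal/mol taken off, the electronic barrier met the barrier with zero-point energy within 0.8 kcal/mol in at least four of five counted steps; the same serves for a further step of the class. Applied here the rule yields 37.0 kcal/mol, the calculation 36.7 kcal/mol; that leaves 0.3 kcal/mol, which is inside the margin.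

How often such an estimate holds was counted on some computed cases of the class; for further cases it may hold less often.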